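Exam question: in `[H]/N=[C:3](/N)[C:1](=C)/[N:5]=[N:6]/C>>[H]/N=[C:3](/N)[N:6](C)[N:5]=[C:1]=C`, which atom of the azo group is most positive at the transition state of the three places, and which carbon of the vinyl unit most negative?

Answer. The reactant `[H]/N=[C:3](/N)[C:1](=C)/[N:5]=[N:6]/C` is drawn as an amidine group on the inner carbon of a terminal alkene that also bears a methyl azo group. In the product `[H]/N=[C:3](/N)[N:6](C)[N:5]=[C:1]=C` the amidine group stands on the methylated nitrogen. C3-N6 forms and C3-C1 breaks, and the reacting atoms make a ring of four at the transition state.

Reactant end of the path, transition state, product end: in that order, the labelled atoms' IAO charges, at B3LYP-D3(BJ)/def2-SVP, in e: C3 0.25, 0.30, 0.33; C1 0.06, -0.10, 0.13; N5 -0.13, -0.10, -0.14; N6 -0.14, 0.07, -0.09.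

C1 is the alkene carbon that holds both the amidine group and the azo group, N6 the azo nitrogen that bears the methyl group; of the three places it is at the transition state that C1 is most negative: by 0.16 e against the reactant end of the path, by 0.23 e against the product end; of the three places it is at the transition state that N6 is most positive: by 0.21 e against the reactant end of the path, by 0.16 e against the product end.

Bond by bond, the Wiberg order (IAO basis, at B3LYP-D3(BJ)/def2-SVP) at the reactant end of the path, the transition state, the product end: C3-N6 0.00, 0.73, 1.04; C3-C1 0.97, 0.50, 0.01; C1-N5 1.09, 1.23, 1.96; N5-N6 1.82, 1.59, 1.07.

C3 is the amidine carbon, bonded to an imine nitrogen and an amino nitrogen, and both bonds at which it changes partner end there; of the bonds that form or break, C3-N6, which forms, has come furthest at the transition state, 70% of its change in bond order, and C3-C1, which breaks, least, 49%.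

A synchronicity of 1 would mean that the bonds that form or break (C3-N6 and C3-C1) have all gone through the same share of their change in bond order at the transition state; it is 0.83, and the bonds that only change their order are not counted in it.

Added up over the changing bonds that end at one atom, the Wiberg orders at the reactant end of the path, at the transition state and at the product end come to: C1 (C3-C1 and C1-N5): 2.06, 1.73, 1.97, lowest at the transition state; N6 (C3-N6 and N5-N6): 1.82, 2.32, 2.11, highest at the transition state.

Lowest at the transition state, by 0.10 or more against both ends, in 95, neither lowest nor highest by that much in 5, highest in 0: that is how the sum of the orders of an atom's changing bonds stands in every 100 labelled atoms, in the steps computed for this set as this one was, that have two or more such bonds and are more negative at the transition state than at either end of the path; C1 is among the 95 with the lowest sum at the transition state.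

For the passage of the amidine group from carbon to nitrogen through the ring of four atoms, the calculation gives a barrier in electronic energy above the minimum at the reactant end of the path at ωB97M-V/def2-TZVP//B3LYP-D3(BJ)/def2-SVP in the gas phase that comes to 68.2 kcal/mol.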